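Look at what sits on the reacting atoms in `CCC(=O)[N-:5][N+:1](C)=[CH2:3].FC[C:8]#[CH:9]>>CCC(=O)[N:5]1[N:1](C)[CH2:3][C:8](CF)=[CH:9]1`. N5 carries a negative charge and bears the propanoyl group. N1 carries a positive charge and a methyl group, and it is double-bonded to the methylene end C3. On the alkyne, C8 bears the fluoromethyl group and C9 bears a hydrogen.

What has to change? Two bonds form, C3-C8 and N5-C9. C3-N1 drops to a single bond, and C8-C9 drops to a double bond. The product `CCC(=O)N1C=C(CF)CN1C` holds a five-membered ring. The step drawn here, read from left to right, is a 1,3-dipolar cycloaddition of an azomethine imine to an alkyne.

How high should the climb be? The forecaster reasoned that the acyl group on N5 would delocalize the nitrogen lone pair and make the dipole less reactive. It expected the fluoromethyl group to activate C8 slightly. The forecaster argued that the alkyne would still lack a strongly activating group. Bending the alkyne at the saddle point should also cost energy. The forecaster reasoned that these factors would fix the height of the barrier.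

And what about the overall energy change? The forecaster expected the step to run downhill because two pi bonds would be traded for two sigma bonds. It reasoned that the charge separation of the dipole would be discharged. It also expected the product to gain conjugation between N5 and the new double bond.

Now you need a frame for the numbers. The setting, unless another is named: electronic energy, ωB97M-V/def2-TZVP//B3LYP-D3(BJ)/def2-SVP, the gas phase, with a barrier measured from the separated molecules. So how high is the climb? The calculation arrives at a barrier that comes to 9.6 kcal/mol above the separated molecules, in electronic energy at ωB97M-V/def2-TZVP//B3LYP-D3(BJ)/def2-SVP in the gas phase. The blind forecast of 17.0 kcal/mol for the barrier in electronic energy above the separated molecules at ωB97M-V/def2-TZVP//B3LYP-D3(BJ)/def2-SVP in the gas phase was 7.4 kcal/mol too high.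

What happens if you keep the structures and change the method? Keeping the structures of the saddle point and of the minima on both sides as B3LYP-D3(BJ)/def2-SVP gave them, the barrier in electronic energy above the separated molecules in the gas phase is 4.6 kcal/mol at B3LYP-D3(BJ)/def2-SVP, 4.1 kcal/mol at B3LYP-D3(BJ)/6-31G(d), 10.2 kcal/mol at M06-2X/def2-TZVP, 9.4 kcal/mol at ωB97X-D/6-311+G(d,p) and 9.6 kcal/mol at ωB97M-V/def2-TZVP. Now hold these values against the level that produced the geometries. Set against B3LYP-D3(BJ)/def2-SVP, B3LYP-D3(BJ)/6-31G(d)//B3LYP-D3(BJ)/def2-SVP moves the barrier, counted from the separated molecules, by 0.5 kcal/mol: the two values count as about the same; both barriers are in electronic energy in the gas phase. Next, set against B3LYP-D3(BJ)/def2-SVP, M06-2X/def2-TZVP//B3LYP-D3(BJ)/def2-SVP raises the barrier, counted from the separated molecules, by 5.6 kcal/mol; both barriers are in electronic energy in the gas phase. The third comparison is this one: set against B3LYP-D3(BJ)/def2-SVP, ωB97X-D/6-311+G(d,p)//B3LYP-D3(BJ)/def2-SVP raises the barrier, counted from the separated molecules, by 4.8 kcal/mol; both barriers are in electronic energy in the gas phase.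

Where does the step lead? The path ends with a -60.3 kcal/mol reaction energy between the minima at the two ends of the path, in electronic energy at ωB97M-V/def2-TZVP//B3LYP-D3(BJ)/def2-SVP in the gas phase. The geometry's own level yields a -59.4 kcal/mol reaction energy between the minima at the two ends of the path, in electronic energy at B3LYP-D3(BJ)/def2-SVP in the gas phase. The calculation also gives a -66.7 kcal/mol reaction energy between the separate, relaxed molecules of the two sides, in electronic energy at ωB97M-V/def2-TZVP//B3LYP-D3(BJ)/def2-SVP in the gas phase. The blind forecast of -52.0 kcal/mol for the reaction energy in electronic energy between the separate, relaxed molecules of the two sides at ωB97M-V/def2-TZVP//B3LYP-D3(BJ)/def2-SVP in the gas phase was 14.7 kcal/mol too high.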